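Student: When someone quotes the barrier for this azide and bromoalkyne, which number do they mean?

Tutor: Start with the drawn molecules. The azide `Clc1ccc([N:1]=[N+:2]=[N-:7])cc1` carries its chlorophenyl ring on N1, with N2 in the middle and N7 at the free end. The alkyne `C[C:4]#[C:9]Br` has a methyl group on C4 and a bromine atom on C9. In the product `C[c:4]1[n:1](-c2ccc(Cl)cc2)[n:2][n:7][c:9]1Br` the bonds N1-C4 and N7-C9 are new bonds, and a triazole ring is closed. Nothing is marked as breaking.

From the structures alone, the forecaster reasoned that an alkyne substituted at both carbons would be a sluggish partner for an aryl azide. It thought that the methyl group on C4 would come close to the aryl ring on N1, and that this would cost energy. The forecaster judged that the bromine on C9 should compensate by making C9 a reasonable partner for N7. The distant chlorine was expected to matter only slightly. On balance it expected a barrier slightly above that of a terminal alkyne. For the reaction energy, the forecaster argued that exchanging pi bonds for sigma bonds in a delocalised ring should release a great deal of energy, and that the closeness of aryl and methyl groups would trim this somewhat.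

Now a convention is needed: energies are given in electronic energy at ωB97M-V/def2-TZVP//B3LYP-D3(BJ)/def2-SVP in the gas phase, unless something else is named, and a barrier is counted from the separated molecules. For the saddle point the calculation finds a 21.4 kcal/mol barrier in electronic energy above the separated molecules at ωB97M-V/def2-TZVP//B3LYP-D3(BJ)/def2-SVP in the gas phase. On that height, the blind forecast of 27.0 kcal/mol for the barrier in electronic energy above the separated molecules at ωB97M-V/def2-TZVP//B3LYP-D3(BJ)/def2-SVP in the gas phase was 5.6 kcal/mol too high. The product side comes out with a -74.2 kcal/mol reaction energy in electronic energy between the separate, relaxed molecules of the two sides at ωB97M-V/def2-TZVP//B3LYP-D3(BJ)/def2-SVP in the gas phase. The blind forecast of -57.0 kcal/mol for the reaction energy in electronic energy between the separate, relaxed molecules of the two sides at ωB97M-V/def2-TZVP//B3LYP-D3(BJ)/def2-SVP in the gas phase was 17.2 kcal/mol too high.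

The same saddle point has another starting point for the count. The two partners form a complex, and from there the climb is a 26.5 kcal/mol barrier in electronic energy above the complex of the two partners at ωB97M-V/def2-TZVP//B3LYP-D3(BJ)/def2-SVP in the gas phase. At the level of the geometry itself, counted from the complex of the two partners the barrier in electronic energy at B3LYP-D3(BJ)/def2-SVP in the gas phase is 6.6 kcal/mol higher than counted from the separated molecules. One caution: in a basis of this size each partner borrows the other's basis functions once the two are close, which lowers the complex and the transition state by a few kcal/mol against the separated molecules (basis-set superposition).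

Next, the level of theory: keeping the structures of the saddle point and of the minima on both sides as B3LYP-D3(BJ)/def2-SVP gave them, the barrier in electronic energy above the separated molecules in the gas phase is 16.1 kcal/mol at B3LYP-D3(BJ)/def2-SVP, 21.0 kcal/mol at B3LYP/6-31G(d), 18.9 kcal/mol at B3LYP-D3(BJ)/def2-TZVP, 20.8 kcal/mol at ωB97X-D/def2-SVP and 21.4 kcal/mol at ωB97M-V/def2-TZVP. Seen as shifts against the geometry's own level, going from B3LYP-D3(BJ)/def2-SVP to B3LYP-D3(BJ)/def2-TZVP//B3LYP-D3(BJ)/def2-SVP, in electronic energy in the gas phase, raises the barrier, counted from the separated molecules, by 2.8 kcal/mol. With another functional, going from B3LYP-D3(BJ)/def2-SVP to ωB97X-D/def2-SVP//B3LYP-D3(BJ)/def2-SVP, in electronic energy in the gas phase, raises the barrier, counted from the separated molecules, by 4.7 kcal/mol. Finally, going from B3LYP-D3(BJ)/def2-SVP to B3LYP/6-31G(d)//B3LYP-D3(BJ)/def2-SVP, in electronic energy in the gas phase, raises the barrier, counted from the separated molecules, by 4.9 kcal/mol.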